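How much does the barrier of `C[C:8](C)=[CH:3][N+](=O)[O-].Clc1ccc([C:5](=[O:10])[O:7][OH:6])cc1>>C[C:8]1(C)[C@H:3]([N+](=O)[O-])[O:6]1.Clc1ccc([C:5]([OH:10])=[O:7])cc1` depend on the level of theory, if the structures stay the same?

Start with the bonds that have to change. In the peracid, O6 is bonded to O7 and to H6, and both of those bonds have to go: O6-O7 breaks and O6-H6 breaks. O6 then needs new partners, and the alkene offers two carbons: C8, which bears the two methyl groups, and C3, which bears the nitro group. C8-O6 forms, C3-O6 forms, and C8, C3 and O6 make up a three-membered ring in the product. H6 needs a new partner as well: H6-O10 forms, on the oxygen drawn as the carbonyl oxygen of the peracid. That makes three bonds that form and two that break. In the drawing, C5-O10 drops to a single bond, O7-C5 rises to a double bond, and C8-C3 drops to a single bond. The step drawn here, read from left to right, is an epoxidation of an alkene by a peracid (the Prilezhaev reaction).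

The saddle point and the minima on both sides were optimised at B3LYP-D3(BJ)/def2-SVP, and every other level here is a single point on those structures. What barrier does each level give for this saddle point? How far does each one stand from the barrier of the geometry's own level?

Here the level is B3LYP-D3(BJ)/def2-SVP in the gas phase, energies are told in electronic energy and a barrier is measured from the separated molecules, save where something else is named. Begin with the level that located the saddle point: the calculation has a barrier of 14.7 kcal/mol at B3LYP-D3(BJ)/def2-SVP in the gas phase, in electronic energy, above the separated molecules. Now the single points, one functional after another. The first single point carries a barrier of 18.8 kcal/mol at B3LYP/6-31G(d)//B3LYP-D3(BJ)/def2-SVP in the gas phase, in electronic energy, above the separated molecules. The second carries a barrier of 28.5 kcal/mol at M06-2X/6-31G(d)//B3LYP-D3(BJ)/def2-SVP in the gas phase, in electronic energy, above the separated molecules. The last two single points share a functional and differ in basis set. One of them has a barrier of 24.5 kcal/mol at ωB97X-D/def2-SVP//B3LYP-D3(BJ)/def2-SVP in the gas phase, in electronic energy, above the separated molecules. The other has a barrier of 23.6 kcal/mol at ωB97X-D/6-311+G(d,p)//B3LYP-D3(BJ)/def2-SVP in the gas phase, in electronic energy, above the separated molecules.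

What about the two sides of the reaction, the reactants and the products as separate molecules? The geometry's own level comes to a reaction energy of -50.1 kcal/mol at B3LYP-D3(BJ)/def2-SVP in the gas phase, in electronic energy, between the separate, relaxed molecules of the two sides. The first single point brings a reaction energy of -47.4 kcal/mol at B3LYP/6-31G(d)//B3LYP-D3(BJ)/def2-SVP in the gas phase, in electronic energy, between the separate, relaxed molecules of the two sides. The second brings a reaction energy of -55.6 kcal/mol at M06-2X/6-31G(d)//B3LYP-D3(BJ)/def2-SVP in the gas phase, in electronic energy, between the separate, relaxed molecules of the two sides. From the pair that shares a functional comes a reaction energy of -56.5 kcal/mol at ωB97X-D/def2-SVP//B3LYP-D3(BJ)/def2-SVP in the gas phase, in electronic energy, between the separate, relaxed molecules of the two sides. Its partner has a reaction energy of -54.5 kcal/mol at ωB97X-D/6-311+G(d,p)//B3LYP-D3(BJ)/def2-SVP in the gas phase, in electronic energy, between the separate, relaxed molecules of the two sides.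

Now hold each single point against the geometry's own level, taking the levels in the same order. In electronic energy in the gas phase, the change from B3LYP-D3(BJ)/def2-SVP to B3LYP/6-31G(d)//B3LYP-D3(BJ)/def2-SVP raises the barrier, counted from the separated molecules, by 4.1 kcal/mol. Next, in electronic energy in the gas phase, the change from B3LYP-D3(BJ)/def2-SVP to M06-2X/6-31G(d)//B3LYP-D3(BJ)/def2-SVP raises the barrier, counted from the separated molecules, by 13.8 kcal/mol. For the pair that shares a functional, in electronic energy in the gas phase, the change from B3LYP-D3(BJ)/def2-SVP to ωB97X-D/def2-SVP//B3LYP-D3(BJ)/def2-SVP raises the barrier, counted from the separated molecules, by 9.8 kcal/mol. Finally, in electronic energy in the gas phase, the change from B3LYP-D3(BJ)/def2-SVP to ωB97X-D/6-311+G(d,p)//B3LYP-D3(BJ)/def2-SVP raises the barrier, counted from the separated molecules, by 8.9 kcal/mol.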